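The methoxy member: `COC(=O)[N-:5][N+:2](C)=[CH2:9].c1cc([C:6]#[CH:4])ccn1>>COC(=O)[N:5]1[N:2](C)[CH2:9][C:6](c2ccncc2)=[CH:4]1`

The trifluoromethyl member: `C[N+:2](=[CH2:9])[N-:5]C(=O)C(F)(F)F.c1cc([C:6]#[CH:4])ccn1>>C[N:2]1[CH2:9][C:6](c2ccncc2)=[CH:4][N:5]1C(=O)C(F)(F)F`

As drawn, from left to right, either reaction is a 1,3-dipolar cycloaddition of an azomethine imine to an alkyne.

One group separates the two: the methoxy member carries a methoxy group on its carbonyl carbon, and the trifluoromethyl member carries a trifluoromethyl group at that spot. That carbonyl carbon is bonded to N5, an atom that gains a bond, so the changed group sits two bonds from N5 and stands on no reacting atom itself.

In each member the azomethine imine is a three-atom chain. C9, a methylene end, is double-bonded to N2, which bears a positive charge and a methyl group. N2 is bonded to N5, which bears a negative charge and the acyl group. The partner in both reactions is one alkyne, a pyridine ring with an ethynyl group at the position across from the ring nitrogen. C6 is the alkyne carbon on the ring, and C4 is the terminal carbon, which holds a hydrogen.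

Two bonds form, C9-C6 and N5-C4, and no bond breaks outright. C9-N2 drops to a single bond, and the C6-C4 triple bond becomes a double bond. Each product holds a five-membered ring of N5, N2, C9, C6 and C4, with its two nitrogens side by side. In that ring C9 is a methylene, N2 keeps its methyl group, C6 carries the pyridine ring, C4 keeps its hydrogen and N5 keeps the acyl group.

Both media use one set of geometries, optimised in the gas phase; a barrier means, for both members, the height above the separated molecules; electronic energy and the level B3LYP-D3(BJ)/def2-SVP apply to every barrier here; at 1.0 kcal/mol or less a gap counts as too close to call.

In the gas phase one finds a barrier of 4.5 kcal/mol for the methoxy member and of 6.6 kcal/mol for the trifluoromethyl member; between the two lies a gap of 2.1 kcal/mol, the methoxy member being the lower.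

In a conductor-like polarizable continuum model of toluene the calculation gives 6.2 kcal/mol for the methoxy member and 8.6 kcal/mol for the trifluoromethyl member; the gap is 2.4 kcal/mol, and the lower barrier is the methoxy member's.

Set against the gas phase, the conductor-like model of toluene moves the methoxy member's barrier by +1.7 kcal/mol and the trifluoromethyl member's by +2.0 kcal/mol; the trifluoromethyl member's barrier less the methoxy member's makes a gap of +2.1 kcal/mol before the change and of +2.4 kcal/mol after, a move of 0.3 kcal/mol.

Among 57 counted pairs that 70 reactions of the class form, a single barrier moves by a median of 1.3 kcal/mol, the gap of a pair by a median of 0.2 kcal/mol, signs left aside; eight of ten gaps stay within 0.5 kcal/mol; among the 42 pairs with a called gap in the gas phase the order is the same in the conductor-like model of toluene for 38, the other way round for none and too close to call for 4; this pair is one of those counted.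

Turning to a further pair of the class, the estimate of the gap in the conductor-like model of toluene is the gap in the gas phase, to within 0.5 kcal/mol in eight cases of ten; a barrier by itself moves by 1.3 kcal/mol in the median, at least twice as far as a gap (0.2 kcal/mol); these numbers are on the change of medium alone, not on how true the continuum model is.

The gap of this pair moves by 0.3 kcal/mol, which lies within the 0.5 kcal/mol that covers eight cases of ten; the methoxy member has the lower barrier in the gas phase and in the conductor-like model of toluene alike: the order holds.

How often such an estimate holds was counted on some computed cases of the class; for further cases it may hold less often.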